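Let us start with what stands on the board. The reactant is `C/[CH:4]=[CH:1]/[CH:9]=[C:8]=[N:3]N`. C4 carries a methyl group and is joined by a double bond to C1. C1 is joined by a single bond to C9, and C9 sits at the carbon end of a cumulated unit that runs through C8 to N3. N3 bears an amino group. The product is `C[CH:4]1[N+:3](N)=[C-:8][CH:9]=[CH:1]1`, a ring of five atoms as drawn, with a formal positive charge on N3 and a formal negative charge on C8. In the step C4-N3 forms, and that is the one new bond. On the drawing C1-C4 drops to a single bond, C9-C1 rises to a double bond, and C9-C8 drops to a single bond. In the transition state the reacting atoms form a ring of five atoms as well.

What would one say from the structures alone? The forecaster reasoned that the methyl group on the accepting carbon should work against the closure. It reasoned that the amino group on the nitrogen should help it. The forecaster argued that the cumulated unit would have to give up its linear shape while charges separate. It thought that the ylide would be a product of limited stability, so it expected a transition state lying late on the path. The forecaster pictured the new bond closing in one continuous motion, so the path should run in one stage.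

Now we walk along the path, and we need our conventions on the board. For the energies, barriers are counted from the minimum at the reactant end of the path; unless something else is named they are given in electronic energy, in the gas phase, at B3LYP-D3(BJ)/def2-SVP. For the bonds, the bond orders are of Wiberg's kind, in the IAO basis and the charges are IAO charges.

We look at the gap between C4 and N3 where the stretch opens: at 1% of the stretch of the path in which the bonds change the electronic energy at B3LYP-D3(BJ)/def2-SVP in the gas phase is 24.9 kcal/mol above the minimum at the reactant end of the path, with C4-N3 at 2.57 Å (bond order 0.07).

Where on this stretch is the top? In the calculation the transition state lies at 49% of the stretch of the path in which the bonds change. On its position, the blind forecast that the transition state would be late does not hold: judged by how far the bond changes have come, the transition state is central.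

How high is the top? At the saddle point we have a barrier in electronic energy above the minimum at the reactant end of the path at B3LYP-D3(BJ)/def2-SVP in the gas phase that comes to 34.4 kcal/mol. On the same geometry the second functional gives a barrier in electronic energy above the minimum at the reactant end of the path at ωB97M-V/def2-TZVP//B3LYP-D3(BJ)/def2-SVP in the gas phase that comes to 36.1 kcal/mol. As for the height, the blind forecast of 30.0 kcal/mol for the barrier in electronic energy above the minimum at the reactant end of the path at B3LYP-D3(BJ)/def2-SVP in the gas phase lies 4.4 kcal/mol under the calculated value.

How does the new bond come along? Computed along the path, C4-N3 reaches half of its change at 56% of the stretch of the path in which the bonds change. The blind forecast that the path would run in one stage holds: along the path the bonds change in one stage.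

What remains is the product end of the stretch, where we look once again at the contact between the methyl-bearing carbon and the nitrogen: at 100% of the stretch of the path in which the bonds change the electronic energy at B3LYP-D3(BJ)/def2-SVP in the gas phase is 18.9 kcal/mol above the minimum at the reactant end of the path, with C4-N3 at 1.55 Å (bond order 0.89).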